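Where does the saddle point of this step lie on its path, and how does that place it among the steps of its class?

Let us stand at the reactant end of the path, before any bond has started to change, and take the reaction as drawn: `CC(=O)N[C@H:3]1C[CH:1]=[CH:6][CH:7]=[CH:9]1>>CC(=O)N[C:3]1=[CH:9][CH:7]=[CH:6][CH2:1]C1`. The step drawn here, read from left to right, is a [1,5]-sigmatropic hydrogen shift.

Start with the reactant, `CC(=O)N[C@@H:3]1[CH:9]=[CH:7][CH:6]=[CH:1]C1`. It is a ring of six carbon atoms with two carbon-carbon double bonds, and a single bond joins those two double bonds. Walk round the ring from C3. This is a saturated ring carbon, drawn as a stereocentre, and it bears H3 and the nitrogen of an acetamide group. Its ring neighbours are C9 and an unlabelled methylene carbon. From C9 the ring runs on to C7, C6 and C1, and C1 closes back to that same methylene carbon. C9 and C7 share one double bond, C6 and C1 share the other, and C7 and C6 are joined by a single bond. Each of these four carbons carries one hydrogen and no other group.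

Now follow the atoms as the drawing takes them across. H3 leaves C3 and ends on C1, so one bond forms and one breaks: H3-C1 forms and H3-C3 breaks. The carbon skeleton keeps all its connections, and the change there lies in the bond orders along the chain from C3 to C1. C3-C9 rises to a double bond. C7-C6 rises to a double bond. C9-C7 drops to a single bond. C6-C1 drops to a single bond.

That brings us to the product, `CC(=O)N[C:3]1=[CH:9][CH:7]=[CH:6][CH2:1]C1`. It is again a ring of six carbon atoms with two double bonds joined by a single bond, but the double bonds now stand elsewhere in the ring. C3 has lost its hydrogen and its stereocentre, and it bears the nitrogen of the acetamide group on a doubly bonded carbon. C1 has become a methylene carbon, holding the former H3 and its original hydrogen, and it sits next to the unlabelled methylene carbon. The acetamide group is drawn the same on both sides, and none of its own bonds stands among those that change.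

How far a bond has come means the share that it has made of its change in Wiberg bond order between the path's two ends; energies are electronic, at B3LYP-D3(BJ)/def2-SVP, in the gas phase, counted from the minimum at the reactant end of the path. The step has a barrier of 40.0 kcal/mol and a reaction energy of -4.7 kcal/mol. At the saddle point H3-C1 measures 1.56 Å (bond order 0.41) and H3-C3 measures 1.52 Å (bond order 0.43). There the two forming and breaking bonds have come 48% of their way on the mean; in its class, 508 steps computed alike, the median is 49% and eight of ten lie between 47% and 51%: this step lies at the lower edge of that span. Up to a reaction energy of -3.4 kcal/mol, their median, these steps make up the half with the lower reaction energies, with saddle points at a median of 49%; the other half at 50%: in this class the two halves do not part clearly; this step is of the half with the lower reaction energies. Beside two other classes computed alike, from the most downhill on, each with its median reaction energy and the median of how far the bonds have come at its saddle points: a 1,3-dipolar cycloaddition of an azide to an alkyne, 145 steps: -66.6 kcal/mol, 22%; a 1,3-dipolar cycloaddition of a sulfine (a thiocarbonyl oxide) to an alkene, 299 steps: -30.6 kcal/mol, 37%; this step's class, 508 steps: -3.4 kcal/mol, 49%. At the more reliable ωB97M-V/def2-TZVP the median reaction energy for the 1,3-dipolar cycloaddition of a sulfine to an alkene would be about -27 kcal/mol in place of -30.6 kcal/mol.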